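`CO[C:8]1=[N:6][C@H:5](c2ccc(C)cc2)[CH2:2]1`

Which bonds between C2, C5, N6 and C8 have to be made and broken in `CO[C:8]1=[N:6][C@H:5](c2ccc(C)cc2)[CH2:2]1>>CO[C:8](/[N:6]=[CH:5]\c1ccc(C)cc1)=[CH2:2]`?

The step drawn here, read from left to right, is a four-electron ring opening of a 1-azetine.

One bond breaks: C2-C5, a single bond of the ring. No bond forms between atoms that are unconnected in the reactant. The other three changes are changes of order along the chain C2, C8, N6, C5: C2-C8 rises to a double bond, C8-N6 drops to a single bond, and N6-C5 rises to a double bond.

What does the reactant carry at these atoms? In `CO[C:8]1=[N:6][C@H:5](c2ccc(C)cc2)[CH2:2]1` the atoms C2, C5, N6 and C8 close a four-membered ring, and the double bond of that ring runs from C8 to N6. C8 bears a methoxy group, joined through its oxygen. C5 is a stereocentre and bears a hydrogen and a para-tolyl group. C2 is a methylene group between C5 and C8. N6 bears nothing beyond its two ring neighbours.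

What is new in the product? `[CH2:2]=[C:8](/[N:6]=[CH:5]\c1ccc(C)cc1)OC` has no four-membered ring: it is an open chain with two double bonds, one on each side of C8-N6. C2 is now a methylene end. C5 is no longer a stereocentre, and as drawn its para-tolyl group and C8 stand on the same side of the N6-C5 double bond.

Barriers from the reactant at its lowest located minimum, in electronic energy, in the gas phase, on geometries optimised at B3LYP-D3(BJ)/def2-SVP.

This step's barrier reads 37.6 kcal/mol at B3LYP/def2-SVP and 36.3 kcal/mol at B3LYP-D3(BJ)/def2-SVP, a move by -1.3 kcal/mol. Over 328 steps of the class, computed alike, that change has a median of -0.3 kcal/mol; its middle eight tenths run from -1.3 kcal/mol to +0.3 kcal/mol: this step lies at the lower edge of that span. A small median move, -0.3 kcal/mol: on a next step of this class computed alike allow for 1.0 kcal/mol around the barrier at B3LYP/def2-SVP with the median added: so near the sum came to the barrier at B3LYP-D3(BJ)/def2-SVP in eight of ten or more of these steps. For this step too the sum came within the allowance: 37.3 kcal/mol, 1.0 kcal/mol from its barrier at B3LYP-D3(BJ)/def2-SVP.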